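`[H]/[N:4]=[CH:2]\C.C=[C:9](C)[CH:6](N)[NH2:1]`

Let us begin with what the drawing puts on the reacting atoms. In one molecule, C2 carries a methyl group and a hydrogen and is doubly bonded to N4, which bears a single hydrogen. In the other, C6 carries a hydrogen and two amino groups, one of them N1, and it is joined to C9, an alkene carbon with a methyl group and a methylene end. Here is the step we want to think through: `[H]/[N:4]=[CH:2]\C.C=[C:9](C)[CH:6](N)[NH2:1]>>[H]/[N:1]=[CH:6]\N.C=[C:9](C)[CH:2](C)[NH2:4]`.

Let us read across the arrow. The alkene carbon C9, with its methyl and methylene groups, moves from C6 to C2, while H1 moves from N1 to N4. C9-C2 forms and H1-N4 forms. C6-C9 breaks and N1-H1 breaks. C6-N1 rises to a double bond, and C2-N4 drops to a single bond.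

At the saddle point the reacting atoms N1, C6, C9, C2, N4 and H1 form a ring of six atoms. This saddle point and the minima on both sides are optimised at B3LYP-D3(BJ)/def2-SVP, and every other level is a single point on those geometries. We have three questions for the board. How high is the barrier? How far does that number differ from level to level? And where do the two sides of the equation stand relative to each other?

For our bookkeeping, barriers are counted from the separated molecules; unless something else is named they are given in electronic energy, in the gas phase, at B3LYP-D3(BJ)/def2-SVP. At the geometry's own level, the calculation finds a barrier of 51.0 kcal/mol in electronic energy above the separated molecules at B3LYP-D3(BJ)/def2-SVP in the gas phase. Our next single point carries a barrier of 62.0 kcal/mol in electronic energy above the separated molecules at M06-2X/def2-TZVP//B3LYP-D3(BJ)/def2-SVP in the gas phase. The remaining single point carries a barrier of 63.3 kcal/mol in electronic energy above the separated molecules at ωB97M-V/def2-TZVP//B3LYP-D3(BJ)/def2-SVP in the gas phase.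

Now we turn to the two sides of the equation. We start again from the geometry's own level, with a reaction energy in electronic energy between the separate, relaxed molecules of the two sides at B3LYP-D3(BJ)/def2-SVP in the gas phase that comes to -8.6 kcal/mol. Next on the board goes a reaction energy in electronic energy between the separate, relaxed molecules of the two sides at M06-2X/def2-TZVP//B3LYP-D3(BJ)/def2-SVP in the gas phase that comes to -8.2 kcal/mol. The last entry in this column is a reaction energy in electronic energy between the separate, relaxed molecules of the two sides at ωB97M-V/def2-TZVP//B3LYP-D3(BJ)/def2-SVP in the gas phase that comes to -8.0 kcal/mol.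

Let us return to the barrier and write the differences beside it, in the same order of levels. Set against B3LYP-D3(BJ)/def2-SVP, M06-2X/def2-TZVP//B3LYP-D3(BJ)/def2-SVP raises the barrier, counted from the separated molecules, by 11.0 kcal/mol, both in electronic energy in the gas phase. For the remaining level, set against B3LYP-D3(BJ)/def2-SVP, ωB97M-V/def2-TZVP//B3LYP-D3(BJ)/def2-SVP raises the barrier, counted from the separated molecules, by 12.3 kcal/mol, both in electronic energy in the gas phase.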